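Student: When somebody quotes a barrier for this ring closure, how firmly does that number depend on the level at which it was evaluated?

Tutor: Let us begin with the structures. The first molecule, `C[C:3](=[O:10])[CH:4]=[C:2]=[O:9]`, is a chain of five atoms counted with both oxygens: the ketone carbon C3 carries a methyl group and the oxygen O10, next to it stands C4 with its hydrogen, and C4 is joined to the ketene carbon C2, which bears the oxygen O9. The second molecule, `C[Si](C)(C)[C:8]#[CH:1]`, is an alkyne. Its carbon C8 carries the trimethylsilyl group, and its other end, C1, carries only a hydrogen.

Now look at the product, `C[Si](C)(C)[c:8]1[c:2](=[O:9])[cH:4][c:3](C)[o:10][cH:1]1`. It is a six-membered ring made of C8, C2, C4, C3, O10 and C1. Two bonds are new: O10-C1 forms and C2-C8 forms. That places the silyl group beside the carbonyl carbon C2, while the plain end of the alkyne goes to the ring oxygen. The triple bond of the alkyne has given up part of its multiplicity to make these links.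

The saddle point and the minima on both sides were optimised at B3LYP-D3(BJ)/def2-SVP in the gas phase, and every other level is a single point on those structures. A word on conventions before any energy: barriers are counted from the separated molecules; unless something else is named they are given in electronic energy, in the gas phase, at B3LYP-D3(BJ)/def2-SVP.

What is open? How does the barrier respond when only the basis set is exchanged and the rest of the level is kept? And what happens on going to the other level, where both parts of the name differ?

Take the shifts in that order. For the exchange of the basis set, going from B3LYP-D3(BJ)/def2-SVP to B3LYP-D3(BJ)/6-31G(d)//B3LYP-D3(BJ)/def2-SVP, in electronic energy in the gas phase, moves the barrier, counted from the separated molecules, by 0.7 kcal/mol, which counts as about the same. For the second change, going from B3LYP-D3(BJ)/def2-SVP to M06-2X/6-311+G(d,p)//B3LYP-D3(BJ)/def2-SVP, in electronic energy in the gas phase, raises the barrier, counted from the separated molecules, by 7.7 kcal/mol.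

With the shifts in hand, the barriers themselves can be set side by side: keeping the structures of the saddle point and of the minima on both sides as B3LYP-D3(BJ)/def2-SVP gave them, the barrier in electronic energy above the separated molecules in the gas phase is 11.6 kcal/mol at B3LYP-D3(BJ)/def2-SVP, 10.9 kcal/mol at B3LYP-D3(BJ)/6-31G(d) and 19.3 kcal/mol at M06-2X/6-311+G(d,p).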